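The forecaster saw the structures, the bonds that change, the level and the medium. It saw no number from the calculation, neither an energy nor a length.

What is on the page? The reaction as drawn is `N#Cc1cccc([N:9]=[N+:8]=[N-:1])c1.c1coc([C:2]#[CH:6])n1>>N#Cc1cccc(-[n:9]2[n:8][n:1][cH:6][c:2]2-c2ncco2)c1`.

As drawn, from left to right, this step is a 1,3-dipolar cycloaddition of an azide to an alkyne.

Partner A is `N#Cc1cccc([N:9]=[N+:8]=[N-:1])c1`, which bears N1, N8 and N9, and partner B is `[CH:6]#[C:2]c1ncco1`, which bears C2 and C6. In partner A the three nitrogens form a chain, and N9 stands on a benzene ring with a cyano group meta to it. In partner B a triple bond joins C2 and C6. C2 bears the oxazole ring and C6 bears a hydrogen. Two bonds form, N9-C2 and N1-C6. The product holds a five-membered ring of three nitrogens and two carbons.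

What should the climb cost? The forecaster reasoned that bending the azide and the alkyne would be the main cost. It reasoned that free energy would add a penalty for bringing two molecules together.

How should the forming bonds compare at the saddle point? The forecaster expected N9-C2 to be the more reluctant bond because the aryl ring stands on N9 and the oxazole ring on C2. It expected N1-C6 to be the shorter distance.

What should the transition state look like? The forecaster pictured the ring as still open at that point. The forecaster judged that the transition state would be central, neither very early nor late.

How high is the barrier in the calculation? Unless something else is named, barriers are counted from the separated molecules and given in free energy (harmonic, 1 M), in the gas phase, at ωB97M-V/def2-TZVP//B3LYP-D3(BJ)/def2-SVP. The path runs in one stage. The saddle point can be split into its two partners. The 19.9 kcal/mol of electronic energy to distort partner A, the 7.8 kcal/mol of electronic energy to distort partner B and the electronic interaction energy of -16.4 kcal/mol between them add up to the barrier of 11.3 kcal/mol in electronic energy above the separated molecules at B3LYP-D3(BJ)/def2-SVP in the gas phase. Now the free energy. One set of structures, the saddle point and the minima on both sides as optimised at B3LYP-D3(BJ)/def2-SVP, gives a barrier in free energy (harmonic, 1 M) above the separated molecules in the gas phase of 22.3 kcal/mol at B3LYP-D3(BJ)/def2-SVP, 20.4 kcal/mol at B3LYP-D3(BJ)/6-31G(d), 26.6 kcal/mol at ωB97X-D/def2-SVP, 30.2 kcal/mol at ωB97X-D/def2-TZVP and 28.4 kcal/mol at ωB97M-V/def2-TZVP. The blind forecast of 31.0 kcal/mol for the barrier in free energy (harmonic, 1 M) above the separated molecules at ωB97M-V/def2-TZVP//B3LYP-D3(BJ)/def2-SVP in the gas phase was 2.6 kcal/mol too high.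

What waits at the far end of the path? The calculation closes the step with a reaction energy that comes to -56.7 kcal/mol between the separate, relaxed molecules of the two sides, in free energy (harmonic, 1 M) at ωB97M-V/def2-TZVP//B3LYP-D3(BJ)/def2-SVP in the gas phase.

Which frontier orbitals stand nearest each other across the two molecules? The gap from the HOMO of partner A to the LUMO of partner B at B3LYP-D3(BJ)/def2-SVP, 5.6 eV, is larger than the gap from the HOMO of partner B to the LUMO of partner A at B3LYP-D3(BJ)/def2-SVP, 4.8 eV.

Where do the atoms stand at the saddle point? The optimised structure has an N9-C2 distance of 2.30 Å at the transition state. The forecast of 2.30 Å for N9-C2 was exactly right, which counts as a hit. The other forming bond shows an N1-C6 distance of 2.06 Å. The forecast of 2.15 Å for N1-C6 was 0.09 Å too long, which counts as a hit. For scale, the computed distances in the finished ring are an N9-C2 distance of 1.37 Å at the product end of the path and an N1-C6 distance of 1.35 Å.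

What, then, does the transition state look like? The bond orders are of Wiberg's kind, in the IAO basis and the charges are IAO charges, at B3LYP-D3(BJ)/def2-SVP. The saddle point carries an N9-C2 bond order of 0.21 at the transition state and an N1-C6 bond order of 0.36. N9-C2 has covered 18% of the way to its product bond order, and N1-C6 has covered 26% of the way to its product bond order. On average the two forming bonds stand at 22% of their change in bond order. The same structure has a synchronicity of 0.80 at the transition state. The blind forecast that the transition state would be central does not hold: this is an early transition state.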